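`Cc1ccc(C[C:3]#[CH:1])cc1.C[S:7][OH:6]`

Notes on this step, for rebuilding it later from the drawing alone.

Alkyne partner first. C1 is the terminal carbon and carries its own hydrogen. C3 is the internal carbon, and next to it sits a methylene group that leads to a benzene ring, with a methyl group para to that link. C1-C3 is drawn as a triple bond here. On the other partner, S7 carries a methyl group and O6, and O6 carries H6.

Written out: `Cc1ccc(C[C:3]#[CH:1])cc1.C[S:7][OH:6]>>Cc1ccc(C[C:3](=[CH2:1])[S@:7](C)=[O:6])cc1`. The step drawn here, read from left to right, is a syn addition of a sulfenic acid to an alkyne over five centres, giving the vinyl sulfoxide.

Reading across the arrow, H6 ends on C1 and S7 ends on C3. Two bonds form, C1-H6 and C3-S7, and one breaks, O6-H6. S7 keeps O6 and its methyl group, and the link between S7 and O6 is drawn double on the right, while C1-C3 drops from a triple to a double bond. C3 keeps its methylene group, and C1 ends up with two hydrogens, its own and the former H6.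

What I want from the path: the height of the climb, the place of the transition state, and the sequence in which the bonds change.

Now the calculation. What follows is electronic energy at B3LYP-D3(BJ)/def2-SVP in the gas phase wherever nothing else is named, with each barrier counted from the complex of the two partners. The bond orders are of Wiberg's kind, in the IAO basis and the charges are IAO charges.

Take the three drawn bonds by label, C1-H6, C3-S7 and O6-H6, on the computed path: the point at 2% of the stretch of the path in which the bonds change has an electronic energy at B3LYP-D3(BJ)/def2-SVP in the gas phase of 5.3 kcal/mol above the complex of the two partners, with 1.90 Å for C1-H6 (bond order 0.07), 2.82 Å for C3-S7 (0.07), 0.99 Å for O6-H6 (0.79).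

How high is the climb? The calculation finds a 14.9 kcal/mol barrier above the complex of the two partners, in electronic energy at B3LYP-D3(BJ)/def2-SVP in the gas phase. Right beside it stands an 18.5 kcal/mol barrier above the complex of the two partners, in electronic energy at ωB97M-V/def2-TZVP//B3LYP-D3(BJ)/def2-SVP in the gas phase.

Where does the transition state lie? The three forming and breaking bonds have made 40% of their change in bond order at the transition state, on average: by that measure (under 40% early, over 60% late) it is central; where it lies on the way, in per cent of the stretch, is another measure.

Do O6-H6 and C1-H6 change one after the other or together? Along the path O6-H6 and C1-H6 change together.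

Which of those two has come further at the transition state? O6-H6 and C1-H6 are about equally far along at the transition state.

And at what point of the stretch is each of the three bonds half changed? C1-H6 is half changed at 55% of the stretch of the path in which the bonds change, C3-S7 is half changed at 53% of that stretch, and O6-H6 is half changed at 54% of that stretch.

The path runs in one stage.

51% of the stretch of the path in which the bonds change lies before the transition state.

Back to C1-H6, C3-S7 and O6-H6 there: the point at 51% of the stretch of the path in which the bonds change has an electronic energy at B3LYP-D3(BJ)/def2-SVP in the gas phase of 14.9 kcal/mol above the complex of the two partners, with 1.46 Å for C1-H6 (bond order 0.36), 2.37 Å for C3-S7 (0.39), 1.15 Å for O6-H6 (0.52).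

At 51% of that stretch the path is not yet at its end: the energy there lies 31.8 kcal/mol above the minimum at the product end of the path.

The calculation gives a reaction energy between the minima at the two ends of the path, in electronic energy at B3LYP-D3(BJ)/def2-SVP in the gas phase that comes to -16.9 kcal/mol.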